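`CC(C)(C)[C:2]([CH2:8][O:1][CH:4]=[CH2:9])=[CH2:6]`

Two bonds carry this step: C9-C6 forms and O1-C8 breaks. In the reactant `CC(C)(C)[C:2]([CH2:8][O:1][CH:4]=[CH2:9])=[CH2:6]`, O1 links the methylene C8 to the vinyl carbon C4, C4 is doubly bonded to the terminal methylene C9, and C8 is attached to C2, which bears the tert-butyl group and a double bond to the terminal methylene C6. The two ends that have to meet, C9 and C6, are thus joined through the chain C9, C4, O1, C8, C2, C6. The remaining four bonds of that chain change their order in the drawn structures. C4-O1 rises to a double bond and C8-C2 rises to a double bond. C9-C4 drops to a single bond and C2-C6 drops to a single bond. The product `CC(C)(C)[C:2](=[CH2:8])[CH2:6][CH2:9][CH:4]=[O:1]` is an aldehyde whose carbonyl group is made of C4 and O1, and whose new terminal alkene is made of C2 and C8, with the tert-butyl group still on C2. At the saddle point the reacting atoms form a ring of six atoms in a boat shape, located at B3LYP-D3(BJ)/def2-SVP in the gas phase. How high does this saddle point stand above the reactant, and what does the step return once the aldehyde is reached? A convention comes before any number: energies are given in electronic energy at B3LYP-D3(BJ)/def2-SVP in the gas phase, unless something else is named, and a barrier is counted from the reactant at its lowest located minimum. For the geometry's own level the calculation gives a 32.2 kcal/mol barrier in electronic energy above the reactant at its lowest located minimum at B3LYP-D3(BJ)/def2-SVP in the gas phase. The balance of the step is a reaction energy in electronic energy between the separate, relaxed molecules of the two sides at B3LYP-D3(BJ)/def2-SVP in the gas phase that comes to -16.2 kcal/mol. What do the other levels make of the same stationary points? The single points of one further level yield a 39.2 kcal/mol barrier in electronic energy above the reactant at its lowest located minimum at M06-2X/6-311+G(d,p)//B3LYP-D3(BJ)/def2-SVP in the gas phase. As for the shift, set against B3LYP-D3(BJ)/def2-SVP, M06-2X/6-311+G(d,p)//B3LYP-D3(BJ)/def2-SVP raises the barrier, counted from the reactant at its lowest located minimum, by 7.0 kcal/mol, both in electronic energy in the gas phase. Its energy balance is a reaction energy in electronic energy between the separate, relaxed molecules of the two sides at M06-2X/6-311+G(d,p)//B3LYP-D3(BJ)/def2-SVP in the gas phase that comes to -16.0 kcal/mol. The remaining level furnishes a 38.4 kcal/mol barrier in electronic energy above the reactant at its lowest located minimum at ωB97M-V/def2-TZVP//B3LYP-D3(BJ)/def2-SVP in the gas phase. Here, set against B3LYP-D3(BJ)/def2-SVP, ωB97M-V/def2-TZVP//B3LYP-D3(BJ)/def2-SVP raises the barrier, counted from the reactant at its lowest located minimum, by 6.2 kcal/mol, both in electronic energy in the gas phase. The accompanying balance is a reaction energy in electronic energy between the separate, relaxed molecules of the two sides at ωB97M-V/def2-TZVP//B3LYP-D3(BJ)/def2-SVP in the gas phase that comes to -17.2 kcal/mol.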